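Reading `COC/[N:4]=[C:8](\C)[N-:3][N+:5]#[C:9]C>>COC[n:4]1[c:9](C)[n:5][n:3][c:8]1C`, one bond has to be made, C9-N4, and none has to be broken.

As drawn, from left to right, this step is a ring closure of an N-imidoyl nitrile imine to a 4H-1,2,4-triazole.

What stands along the open chain of the reactant? C9, at one end, bears a methyl group and is joined by a triple bond to N5, which carries the positive formal charge. N5 is bonded to N3, which carries the negative formal charge. N3 is bonded to C8, which bears a second methyl group and is joined by a double bond to N4. N4, at the other end, bears a methoxymethyl group.

What happens to the drawn bonds around the new one? C8-N4 drops to a single bond, and N3-C8 rises to a double bond. C9-N5, triple in the reactant, is drawn double in the product.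

What is new in the product? The C9-N4 bond closes a five-membered ring of N4, C9, N5, N3 and C8. N4 now bears C9, C8 and the methoxymethyl group, and both formal charges are gone.

Gas phase, electronic energies, barriers from the reactant at its lowest located minimum; the geometries come from B3LYP-D3(BJ)/def2-SVP. -1.0 kcal/mol: by so much this step's barrier moves from B3LYP-D3(BJ)/def2-SVP, 4.7 kcal/mol, to ωB97M-V/def2-TZVP, 3.7 kcal/mol. The median move among 65 steps of its class computed alike is -1.1 kcal/mol; eight of ten of those steps lie between -1.8 kcal/mol and -0.8 kcal/mol: this step lies inside that span. For a next step of this class computed alike, add the class's median to its barrier at B3LYP-D3(BJ)/def2-SVP and allow 0.7 kcal/mol either way for the barrier at ωB97M-V/def2-TZVP: of the steps counted, eight of ten or more bear that out. Taken as it is, this step's barrier at B3LYP-D3(BJ)/def2-SVP misses the one at ωB97M-V/def2-TZVP by 1.0 kcal/mol; with the median added the sum reads 3.6 kcal/mol and misses by 0.1 kcal/mol: within the allowance. This step belongs to the 65 steps counted.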